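How much does the barrier of this step depend on the level of theory you choose?

Let us start from what has to happen in `C/[CH:9]=[N+:7]1/CCC(=O)[N-:2]1.N#CC[N:3]=[CH2:4]>>C[C@H:9]1[N:7]2CCC(=O)[N:2]2[CH2:4][N:3]1CC#N`: C9-N3 forms and N2-C4 forms. Those are the two new bonds. The drawn double bonds C9-N7 and N3-C4 each drop to a single bond. The step drawn here, read from left to right, is a 1,3-dipolar cycloaddition of an azomethine imine to an imine.

Now look at the two partners. In `C/[CH:9]=[N+:7]1/CCC(=O)[N-:2]1` the carbon C9 carries a methyl group and is double-bonded to N7, which bears the positive charge. N7 is bonded to N2, which bears the negative charge and is attached to the carbonyl carbon, and both nitrogens belong to a ring of five atoms. In `N#CC[N:3]=[CH2:4]` the methylene end C4 is double-bonded to N3, and N3 carries the cyanomethyl group. C9 is the end of the dipole that meets N3, and N2 is the end that meets C4, so a second ring closes through N7 and N2.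

The transition state of this step has the endo shape. That saddle point and the minima on both sides were optimised at B3LYP-D3(BJ)/def2-SVP, and every other level here is a single point on those structures. How far does the barrier differ from one level to another? And how high is it at each of them?

For everything that comes next, the level is B3LYP-D3(BJ)/def2-SVP in the gas phase, the energies are given in electronic energy and a barrier is counted from the separated molecules, unless something else is named. Take the shifts in turn, each one counted from the level of the optimisation. We start with a level that carries the same method name and a different basis set: from B3LYP-D3(BJ)/def2-SVP to B3LYP-D3(BJ)/6-31G(d)//B3LYP-D3(BJ)/def2-SVP the barrier, counted from the separated molecules, moves by 0.2 kcal/mol: the two values count as about the same; both barriers are in electronic energy in the gas phase. Next comes a level with a new method name: from B3LYP-D3(BJ)/def2-SVP to M06-2X/6-311+G(d,p)//B3LYP-D3(BJ)/def2-SVP the barrier, counted from the separated molecules, rises by 1.8 kcal/mol; both barriers are in electronic energy in the gas phase. Three levels that share one further name remain, and we take them one basis set after another. With the first of them, from B3LYP-D3(BJ)/def2-SVP to ωB97X-D/def2-SVP//B3LYP-D3(BJ)/def2-SVP the barrier, counted from the separated molecules, moves by 0.3 kcal/mol: the two values count as about the same; both barriers are in electronic energy in the gas phase. With the second, from B3LYP-D3(BJ)/def2-SVP to ωB97X-D/6-311+G(d,p)//B3LYP-D3(BJ)/def2-SVP the barrier, counted from the separated molecules, rises by 3.1 kcal/mol; both barriers are in electronic energy in the gas phase. With the third, from B3LYP-D3(BJ)/def2-SVP to ωB97X-D/def2-TZVP//B3LYP-D3(BJ)/def2-SVP the barrier, counted from the separated molecules, rises by 5.6 kcal/mol; both barriers are in electronic energy in the gas phase.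

Now for the barriers themselves, in the same sequence of levels. The starting value for all those shifts is a 2.4 kcal/mol barrier above the separated molecules, in electronic energy at B3LYP-D3(BJ)/def2-SVP in the gas phase. The sequence continues with a 2.6 kcal/mol barrier above the separated molecules, in electronic energy at B3LYP-D3(BJ)/6-31G(d)//B3LYP-D3(BJ)/def2-SVP in the gas phase. The next entry for this saddle point is a 4.2 kcal/mol barrier above the separated molecules, in electronic energy at M06-2X/6-311+G(d,p)//B3LYP-D3(BJ)/def2-SVP in the gas phase. Then the calculation gives a 2.7 kcal/mol barrier above the separated molecules, in electronic energy at ωB97X-D/def2-SVP//B3LYP-D3(BJ)/def2-SVP in the gas phase. After that stands a 5.5 kcal/mol barrier above the separated molecules, in electronic energy at ωB97X-D/6-311+G(d,p)//B3LYP-D3(BJ)/def2-SVP in the gas phase. The sequence closes with an 8.0 kcal/mol barrier above the separated molecules, in electronic energy at ωB97X-D/def2-TZVP//B3LYP-D3(BJ)/def2-SVP in the gas phase.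

The other end of the step deserves the same treatment, so let us go through the levels once again for the product side. The step from the two starting molecules to the bicyclic product has a reaction energy of -33.1 kcal/mol between the separate, relaxed molecules of the two sides, in electronic energy at B3LYP-D3(BJ)/def2-SVP in the gas phase. The second entry is a reaction energy of -30.5 kcal/mol between the separate, relaxed molecules of the two sides, in electronic energy at B3LYP-D3(BJ)/6-31G(d)//B3LYP-D3(BJ)/def2-SVP in the gas phase. For the third, the product side comes to a reaction energy of -34.2 kcal/mol between the separate, relaxed molecules of the two sides, in electronic energy at M06-2X/6-311+G(d,p)//B3LYP-D3(BJ)/def2-SVP in the gas phase. The fourth entry is a reaction energy of -41.7 kcal/mol between the separate, relaxed molecules of the two sides, in electronic energy at ωB97X-D/def2-SVP//B3LYP-D3(BJ)/def2-SVP in the gas phase. The fifth is a reaction energy of -34.8 kcal/mol between the separate, relaxed molecules of the two sides, in electronic energy at ωB97X-D/6-311+G(d,p)//B3LYP-D3(BJ)/def2-SVP in the gas phase. The last entry is a reaction energy of -32.9 kcal/mol between the separate, relaxed molecules of the two sides, in electronic energy at ωB97X-D/def2-TZVP//B3LYP-D3(BJ)/def2-SVP in the gas phase.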